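Let us begin with the two partners, and I want you to read the groups off the drawing before anything else. Here is the step: `C=C/[CH:3]=[N+:9](\C)[CH2-:8].c1coc(C[C:6]#[CH:2])n1>>C=C[C@H:3]1[N:9](C)[CH2:8][C:6](Cc2ncco2)=[CH:2]1`. Take the ylide partner, `C=C/[CH:3]=[N+:9](/[CH2-:8])C`. C3 bears a vinyl group and one hydrogen. N9 bears a methyl group and the formal positive charge. C8 is a methylene end with the formal negative charge. Now take the alkyne partner, `[CH:2]#[C:6]Cc1ncco1`. C2 is the terminal carbon and bears its hydrogen. C6 bears a methylene group, and that methylene group is attached to an oxazole ring at the carbon between its oxygen and its nitrogen.

The step drawn here, read from left to right, is a 1,3-dipolar cycloaddition of an azomethine ylide to an alkyne.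

Now set the product beside them: `C=C[C@@H:3]1[CH:2]=[C:6](Cc2ncco2)[CH2:8][N:9]1C`. You can see that C3-C2 is a new bond and C8-C6 is a new bond. The carbon with the vinyl group meets the terminal alkyne carbon, and the methylene end meets the carbon with the oxazole side chain. Two bonds form, and a ring of five atoms closes: C3, C2, C6, C8 and N9. C3-N9 drops to a single bond, and C2-C6, a triple bond as drawn, becomes the double bond of the ring. Both formal charges are gone from the drawing of the product, and the vinyl group on C3, the methyl group on N9 and the side chain on C6 all stay in place.

You will want two conventions for walking this path. By bond order is meant the Wiberg bond order in the IAO basis. The setting, unless another is named: electronic energy, B3LYP-D3(BJ)/def2-SVP, the gas phase, with a barrier measured from the complex of the two partners.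

Look at C3-C2 and C8-C6 on the climb: at 25% of the stretch of the path in which the bonds change, the electronic energy at B3LYP-D3(BJ)/def2-SVP in the gas phase is 5.1 kcal/mol above the complex of the two partners, with C3-C2 at 2.49 Å (bond order 0.18), C8-C6 at 2.44 Å (0.20). Where does the transition state lie? 28% of the stretch of the path in which the bonds change lies before the transition state. Judged by how far the bond changes have come at the transition state, 21% on average (under 40% early, over 60% late), the transition state is early; the per cent of the stretch says where it lies on the way, which is another measure. How high does it stand? The calculation gives a barrier of 5.3 kcal/mol in electronic energy above the complex of the two partners at B3LYP-D3(BJ)/def2-SVP in the gas phase. Beside it stands a barrier of 5.8 kcal/mol in electronic energy above the complex of the two partners at ωB97M-V/def2-TZVP//B3LYP-D3(BJ)/def2-SVP in the gas phase. The path has a single stage.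

How do C3-C2 and C8-C6 stand past the transition state? At 50% of the stretch of the path in which the bonds change, the electronic energy at B3LYP-D3(BJ)/def2-SVP in the gas phase is 2.2 kcal/mol below the complex of the two partners, with C3-C2 at 2.22 Å (bond order 0.48), C8-C6 at 2.09 Å (0.56). At 50% of that stretch the path is not yet at its end: the energy there lies 66.7 kcal/mol above the minimum at the product end of the path. The whole step comes out with a -68.9 kcal/mol reaction energy in electronic energy between the minima at the two ends of the path at B3LYP-D3(BJ)/def2-SVP in the gas phase.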